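A trimethylsilyl group and a chlorine atom sit on the ring's carbon-carbon double bond, beside two neighbouring carbonyl groups, in this reaction: `C[Si](C)(C)[C:9]1=[C:8](Cl)[C:10](=[O:3])[C:7](=[O:1])[O:6]1>>C[Si](C)(C)[C:9]([C:8](Cl)=[C:10]=[O:3])=[O:6].[C-:7]#[O+:1]`. The step drawn here, read from left to right, is a loss of carbon monoxide from a furan-2,3-dione to an alpha-oxoketene. The reactant is a five-membered ring made up of C9, C8, C10, C7 and O6. C9 carries the trimethylsilyl group through its silicon, and it is joined to O6 and, by the ring double bond, to C8. C8 carries the chlorine atom and is joined to C10, the ketone carbon with its oxygen O3. C7 is the ester-type carbonyl carbon with its oxygen O1, and it is bonded to both C10 and O6. Two bonds break, O6-C7 and C7-C10, and these are the two ring bonds that hold C7. C7 leaves with O1 as carbon monoxide, and C7-O1 rises to the triple bond of that molecule. The other product is an open chain. O6-C9 rises to a double bond, which makes O6 a carbonyl oxygen on the silicon-bearing C9. C8-C9 drops to a single bond, and C10-C8 rises to a double bond, with the chlorine atom on C8 of the new ketene unit. The level is B3LYP-D3(BJ)/def2-SVP throughout, and the kind of energy is electronic; nothing was optimised in a solvent model: the gas-phase geometries are kept, and the energy in such a model is computed on them as they are; each barrier stands above the reactant at its lowest located minimum. This step's barrier stands at 33.1 kcal/mol in the gas phase and at 35.0 kcal/mol in a conductor-like polarizable continuum model of toluene, and the shift is +1.9 kcal/mol. Taking the 368 counted steps of the class together, the barrier shifts by a median of +1.7 kcal/mol, in eight of ten steps by +0.9 kcal/mol to +2.0 kcal/mol; this step, itself counted, lies within that span. For a further step that belongs to this class, its barrier in the gas phase plus 1.7 kcal/mol stands for the one in the conductor-like model of toluene, plus or minus 0.8 kcal/mol (so far does the span reach from its median); the margin is on the shift alone, not on how true the continuum model is. Carried out on this step, the rule gives 33.1 kcal/mol plus 1.7 kcal/mol, that is 34.8 kcal/mol; the barrier computed in the conductor-like model of toluene is 35.0 kcal/mol, so that 0.2 kcal/mol lies between the two, inside the margin; had nothing been added, 1.9 kcal/mol would lie between the two.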